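`CC(=O)/[CH:8]=[CH:6]/[CH2:5][CH2:4]/[CH:7]=[CH:9]/C`

Start with the ring of six reacting atoms at the saddle point, which runs C8, C6, C5, C4, C7, C9 and back to C8. The starting molecule is `CC(=O)/[CH:8]=[CH:6]/[CH2:5][CH2:4]/[CH:7]=[CH:9]/C`, an open chain. An acetyl group stands on C8 and a methyl group on C9. The two methylene carbons C5 and C4 link the two carbon-carbon double bonds.

What has to happen to reach `CC(=O)[C@@H:8]([C@@H:9](C)[CH:7]=[CH2:4])[CH:6]=[CH2:5]`? The drawn structures answer that much. C9-C8 forms. C4-C5 breaks. C7-C4 rises to a double bond, and C5-C6 rises to a double bond. C9-C7 drops to a single bond, and C6-C8 drops to a single bond. The product carries two vinyl groups, and C8 and C9 have become stereocentres. In the optimised saddle point the ring of reacting atoms has a boat shape, with the acetyl carbonyl group s-cis to the reacting C6-C8 double bond.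

A sceptic asks next what a barrier means before taking any number for one. Which kind of energy is it, in which medium, and counted from where? The convention comes before the answer: unless something else is named, an energy here is an electronic energy at B3LYP-D3(BJ)/def2-SVP in the gas phase, and a barrier is counted from the reactant at its lowest located minimum. The saddle point and the minima on both sides were optimised at B3LYP-D3(BJ)/def2-SVP, and every other level is a single point on those structures.

How high is the climb at the level that found the structures? The calculation gives a 38.5 kcal/mol barrier in electronic energy above the reactant at its lowest located minimum at B3LYP-D3(BJ)/def2-SVP in the gas phase. And where does the product stand against the reactant? The same treatment yields a reaction energy in electronic energy between the separate, relaxed molecules of the two sides at B3LYP-D3(BJ)/def2-SVP in the gas phase that comes to 6.2 kcal/mol.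

How does the number differ once another level is put on the same structures? For the second level in turn, computed is a 45.9 kcal/mol barrier in electronic energy above the reactant at its lowest located minimum at M06-2X/6-31G(d)//B3LYP-D3(BJ)/def2-SVP in the gas phase. As for the difference, in electronic energy in the gas phase, the change from B3LYP-D3(BJ)/def2-SVP to M06-2X/6-31G(d)//B3LYP-D3(BJ)/def2-SVP raises the barrier, counted from the reactant at its lowest located minimum, by 7.3 kcal/mol. The two sides of the equation are then separated by a reaction energy in electronic energy between the separate, relaxed molecules of the two sides at M06-2X/6-31G(d)//B3LYP-D3(BJ)/def2-SVP in the gas phase that comes to 5.0 kcal/mol.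

What does the third level say of the same saddle point? Here the result is a 41.9 kcal/mol barrier in electronic energy above the reactant at its lowest located minimum at PBE0-D3(BJ)/def2-TZVP//B3LYP-D3(BJ)/def2-SVP in the gas phase. Set against the starting level, in electronic energy in the gas phase, the change from B3LYP-D3(BJ)/def2-SVP to PBE0-D3(BJ)/def2-TZVP//B3LYP-D3(BJ)/def2-SVP raises the barrier, counted from the reactant at its lowest located minimum, by 3.4 kcal/mol. For the balance of the step, the single points leave a reaction energy in electronic energy between the separate, relaxed molecules of the two sides at PBE0-D3(BJ)/def2-TZVP//B3LYP-D3(BJ)/def2-SVP in the gas phase that comes to 6.1 kcal/mol.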